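At the reactant end of the path stands one molecule, `N/[CH:6]=[CH:8]/[CH:5]=O`. An amino group sits on C6, which also carries H6. C6 is joined by a double bond to C8, and C8 holds the aldehyde carbon C5.

The products are `O=[CH2:5]` and `N[C:6]#[CH:8]`. Reading one side against the other gives the bonds that must change. C6-H6 breaks. C5-H6 forms. C5-C8 breaks, and the chain comes apart into two molecules. C6-C8, drawn double in the reactant, is drawn triple in the product. The atoms H6, C6, C8 and C5 close a ring of four atoms in the transition state.

Three questions are open. Where on the path does the transition state lie? Does H6 leave C6 while it binds to C5, or is there a gap between the two events? And when does the carbon chain part, relative to the hydrogen shift?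

Two conventions are needed for what comes next. On the energies: unless something else is named, an energy here is an electronic energy at B3LYP-D3(BJ)/def2-SVP in the gas phase, and a barrier is counted from the minimum at the reactant end of the path. On the bonds: by bond order is meant the Wiberg bond order in the IAO basis, by charge the IAO charge.

The place to look now is H6, between the carbon it leaves and the carbon it goes to, with the link from C8 to the aldehyde carbon beside it. The calculation finds that at 24% of the stretch of the path in which the bonds change the electronic energy at B3LYP-D3(BJ)/def2-SVP in the gas phase is 62.2 kcal/mol above the minimum at the reactant end of the path, with C5-H6 at 1.69 Å (bond order 0.11), C6-H6 at 1.26 Å (0.76), C5-C8 at 1.54 Å (0.96).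

How do the two bonds to H6 change relative to each other? According to the calculation, along the path C6-H6 and C5-H6 change together. In finer terms, C6-H6 reaches half of its change at 34% of the stretch of the path in which the bonds change, and C5-H6 reaches half of its change at 37% of that stretch.

Where is the top of the path? The calculation finds that the transition state lies at 45% of that stretch.

Just beyond that place the same three distances are worth reading again, with an eye on whether the carbon chain still holds. There, at 51% of the stretch of the path in which the bonds change the electronic energy at B3LYP-D3(BJ)/def2-SVP in the gas phase is 95.2 kcal/mol above the minimum at the reactant end of the path, with C5-H6 at 1.19 Å (bond order 0.78), C6-H6 at 2.02 Å (0.07), C5-C8 at 1.62 Å (0.75).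

What remains is the parting of the chain. On its place in the sequence, along the path C6-H6 changes before C5-C8, and along the path C5-C8 lags behind C5-H6. The calculation adds that C5-C8 reaches half of its change at 64% of the stretch of the path in which the bonds change.

Is there a break in the course of the bond changes, or do they run through without one? Here along the path the bonds change in one stage.

How high is the top? For the path itself the calculation gives a 96.7 kcal/mol barrier in electronic energy above the minimum at the reactant end of the path at B3LYP-D3(BJ)/def2-SVP in the gas phase. With the second method on the same geometries it gives a 97.7 kcal/mol barrier in electronic energy above the minimum at the reactant end of the path at ωB97M-V/def2-TZVP//B3LYP-D3(BJ)/def2-SVP in the gas phase.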